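`[CH:2]#[N+:5][S-:3].C1CC[C:1](=[O:6])C1`

How high is the barrier of this step, when one saddle point seems to carry several numbers?

Let us begin with the structures. In the first partner, C2 carries a single hydrogen and is triply bonded to N5, which bears a positive formal charge. N5 is also bonded to S3, which bears a negative formal charge. The second partner is a five-membered carbon ring with a carbonyl group. C1 is the carbonyl carbon, with a ring methylene group on each side, and O6 is its oxygen.

Here is the step: `[CH:2]#[N+:5][S-:3].C1CC[C:1](=[O:6])C1>>C1CC[C:1]2(C1)[CH:2]=[N:5][S:3][O:6]2`.

C2-C1 forms and S3-O6 forms. C2-N5 is drawn triple on the left and double on the right, and C1-O6 drops to a single bond. The product holds two five-membered rings that share one carbon.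

The step drawn here, read from left to right, is a 1,3-dipolar cycloaddition of a nitrile sulfide to a carbonyl group. This way round is computed here as a rival to the other one; whether partners of these two kinds take it in an experiment is not said here.

What is the height of the saddle point? Which kind of energy does a quoted number use, and from which zero is it counted?

Let us fix a convention: energies are given in electronic energy at ωB97M-V/def2-TZVP//B3LYP-D3(BJ)/def2-SVP in the gas phase, unless something else is named, and a barrier is counted from the separated molecules. Our reference point is a barrier in electronic energy above the separated molecules at ωB97M-V/def2-TZVP//B3LYP-D3(BJ)/def2-SVP in the gas phase that comes to 23.5 kcal/mol. Zero-point energy is the next kind, and with it the calculation has a barrier in electronic energy with zero-point energy above the separated molecules at ωB97M-V/def2-TZVP//B3LYP-D3(BJ)/def2-SVP in the gas phase that comes to 25.1 kcal/mol. Enthalpy comes after that, with a barrier in enthalpy above the separated molecules at ωB97M-V/def2-TZVP//B3LYP-D3(BJ)/def2-SVP in the gas phase that comes to 24.1 kcal/mol. The free energy appears as a barrier in free energy (harmonic, 1 atm) above the separated molecules at ωB97M-V/def2-TZVP//B3LYP-D3(BJ)/def2-SVP in the gas phase that comes to 35.8 kcal/mol. Treating the low modes differently gives a barrier in free energy (low modes after Grimme, 1 atm) above the separated molecules at ωB97M-V/def2-TZVP//B3LYP-D3(BJ)/def2-SVP in the gas phase that comes to 36.2 kcal/mol.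

A standard state is the reference pressure or concentration to which a free energy refers, and for dissolved molecules it is a concentration. Changing it gives a barrier in free energy (harmonic, 1 M) above the separated molecules at ωB97M-V/def2-TZVP//B3LYP-D3(BJ)/def2-SVP in the gas phase that comes to 33.9 kcal/mol. The same change with the other treatment of the low modes gives a barrier in free energy (low modes after Grimme, 1 M) above the separated molecules at ωB97M-V/def2-TZVP//B3LYP-D3(BJ)/def2-SVP in the gas phase that comes to 34.3 kcal/mol.

Now the starting point of the count. Until now the zero has been the separated molecules. A second zero is available, and from it the calculation places a barrier in electronic energy above the complex of the two partners at ωB97M-V/def2-TZVP//B3LYP-D3(BJ)/def2-SVP in the gas phase that comes to 26.6 kcal/mol.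

How far apart do the two zeros lie? Counted from the complex of the two partners the barrier in electronic energy at B3LYP-D3(BJ)/def2-SVP in the gas phase is 4.8 kcal/mol higher than counted from the separated molecules. Keep basis-set superposition in mind: with a double-zeta basis, partners that sit close use each other's basis functions, so the complex and the saddle point both come out a few kcal/mol too low relative to the separated molecules.

Where does the step lead? The step ends with a -21.1 kcal/mol reaction energy in electronic energy between the minima at the two ends of the path at ωB97M-V/def2-TZVP//B3LYP-D3(BJ)/def2-SVP in the gas phase. The same path shows a -9.1 kcal/mol reaction energy in electronic energy between the minima at the two ends of the path at B3LYP-D3(BJ)/def2-SVP in the gas phase.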